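On the left of `c1ccc([C:6]#[CH:1])nc1.C[S:3][OH:8]>>C[S@@:3](/[CH:1]=[CH:6]/c1ccccn1)=[O:8]` stand two small molecules. In the alkyne, C6 is the inner carbon: it carries the pyridine ring, joined at the ring carbon next to the ring nitrogen, and it is triply bonded to C1, the terminal carbon, which bears a hydrogen of its own. In the sulfenic acid, S3 carries a methyl group and is singly bonded to O8, and O8 carries H8. On the right of the arrow, S3 is bonded to C1 and still to O8, O8 no longer carries H8, and the former H8 stands on C6. The carbon with the pyridine ring takes the hydrogen, and the terminal carbon takes the sulfur. Read bond by bond, two bonds form, C6-H8 and C1-S3, and O8-H8 breaks. C6-C1 is drawn triple on the left and double on the right, and S3-O8 single on the left and double on the right.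

As drawn, from left to right, this step is a syn addition of a sulfenic acid to an alkyne over five centres, giving the vinyl sulfoxide.

What does this reorganisation cost? One and the same saddle point can be quoted as several numbers, all correct. How high does it stand in bare electronic energy, how far does the number move from one kind of energy to the next, and from which zero is it counted?

Throughout, energies are given in electronic energy at ωB97M-V/def2-TZVP//B3LYP-D3(BJ)/def2-SVP in the gas phase and a barrier is counted from the separated molecules, unless something else is named. On that footing the step has a barrier of 13.5 kcal/mol above the separated molecules, in electronic energy at ωB97M-V/def2-TZVP//B3LYP-D3(BJ)/def2-SVP in the gas phase.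

Zero-point energy is the vibrational energy that a molecule keeps even in its lowest state. With this term included, the step has a barrier of 12.3 kcal/mol above the separated molecules, in electronic energy with zero-point energy at ωB97M-V/def2-TZVP//B3LYP-D3(BJ)/def2-SVP in the gas phase. Enthalpy comes next, and the step carries a barrier of 11.7 kcal/mol above the separated molecules, in enthalpy at ωB97M-V/def2-TZVP//B3LYP-D3(BJ)/def2-SVP in the gas phase. Free energy is the next kind, with a barrier of 23.8 kcal/mol above the separated molecules, in free energy (harmonic, 1 atm) at ωB97M-V/def2-TZVP//B3LYP-D3(BJ)/def2-SVP in the gas phase. The low modes can be treated apart, and that treatment yields a barrier of 25.0 kcal/mol above the separated molecules, in free energy (low modes after Grimme, 1 atm) at ωB97M-V/def2-TZVP//B3LYP-D3(BJ)/def2-SVP in the gas phase. The standard state is a further choice, and for the harmonic treatment it gives a barrier of 21.9 kcal/mol above the separated molecules, in free energy (harmonic, 1 M) at ωB97M-V/def2-TZVP//B3LYP-D3(BJ)/def2-SVP in the gas phase. With the treated low modes, the same choice gives a barrier of 23.1 kcal/mol above the separated molecules, in free energy (low modes after Grimme, 1 M) at ωB97M-V/def2-TZVP//B3LYP-D3(BJ)/def2-SVP in the gas phase.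

So far the zero has been the separated molecules. From where else can the count begin? Two partners can meet in a complex, and that minimum at the reactant end of the path is a starting point of its own. That zero gives the step a barrier of 23.5 kcal/mol above the complex of the two partners, in electronic energy at ωB97M-V/def2-TZVP//B3LYP-D3(BJ)/def2-SVP in the gas phase. The same saddle point also carries a barrier of 22.5 kcal/mol above the complex of the two partners, in free energy (harmonic, 1 atm) at ωB97M-V/def2-TZVP//B3LYP-D3(BJ)/def2-SVP in the gas phase. How far apart do the two zeros lie? Counted from the complex of the two partners the barrier in electronic energy at B3LYP-D3(BJ)/def2-SVP in the gas phase is 14.1 kcal/mol higher than counted from the separated molecules. The depth of the complex is no sharp number here: in a double-zeta basis close partners borrow each other's basis functions, and that lowers both the complex and the transition state by a few kcal/mol against the separated molecules.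

Where does the step lead? The step has a -22.8 kcal/mol reaction energy between the minima at the two ends of the path, in electronic energy at ωB97M-V/def2-TZVP//B3LYP-D3(BJ)/def2-SVP in the gas phase. The path shows a -13.7 kcal/mol reaction energy between the minima at the two ends of the path, in electronic energy at B3LYP-D3(BJ)/def2-SVP in the gas phase.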